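I start with the bonds, and the drawing names them: `C[B@H-:1](c1ccc(F)cc1)[N+:3](C)=[CH2:6]>>C[B:1](c1ccc(F)cc1)[N:3](C)[CH3:6]`. H1-C6 has to form and B1-H1 has to break. Both bonds involve the same hydrogen, H1. The step drawn here, read from left to right, is a hydride shift from boron to carbon in the Lewis adduct of a borane and an imine. The step starts from the Lewis adduct of the borane and the imine, and the B-N bond stays; the saddle point and the path are computed here for that adduct alone, in the gas phase.

Now I read the atoms. B1 carries a methyl group, a fluorophenyl ring, H1 and N3. That makes four neighbours and a formal negative charge. N3 carries a methyl group and B1, and it is double-bonded to C6, with a formal positive charge. C6 is a methylene end. On the right, the former H1 is bonded to C6, so C6 has become a methyl group and N3 carries two methyl groups. C6-N3 drops to a single bond. B1 has three neighbours, and both formal charges are gone.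

That leaves me two questions. How high is the saddle point between these two minima? And how far does that number differ from level to level?

I fix the geometries next. The saddle point and the minima on both sides were optimised at B3LYP-D3(BJ)/def2-SVP in the gas phase. The levels B3LYP/6-31G(d) and M06-2X/6-311+G(d,p) are single points on those geometries. What follows is electronic energy at B3LYP-D3(BJ)/def2-SVP in the gas phase, with each barrier counted from the reactant at its lowest located minimum, wherever nothing else is named.

I take the shifts now, in the order of the two names I just gave. Set against B3LYP-D3(BJ)/def2-SVP, B3LYP/6-31G(d)//B3LYP-D3(BJ)/def2-SVP moves the barrier, counted from the reactant at its lowest located minimum, by 0.3 kcal/mol: the two values count as about the same; both barriers are in electronic energy in the gas phase. Now I turn to the other single-point level. Set against B3LYP-D3(BJ)/def2-SVP, M06-2X/6-311+G(d,p)//B3LYP-D3(BJ)/def2-SVP moves the barrier, counted from the reactant at its lowest located minimum, by 0.1 kcal/mol: the two values count as about the same; both barriers are in electronic energy in the gas phase.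

With both shifts written down, I move to the barriers themselves. On the geometries optimised at B3LYP-D3(BJ)/def2-SVP, the saddle point's and those of the minima on both sides, the barrier in electronic energy above the reactant at its lowest located minimum in the gas phase comes to 30.0 kcal/mol at B3LYP-D3(BJ)/def2-SVP, 30.3 kcal/mol at B3LYP/6-31G(d) and 30.1 kcal/mol at M06-2X/6-311+G(d,p).

One more question occurs to me: what separates the two ends of the step? The calculation gives a reaction energy of -32.4 kcal/mol in electronic energy between the reactant and the product, each at its lowest located minimum at B3LYP-D3(BJ)/def2-SVP in the gas phase. Beside it I place a reaction energy of -32.7 kcal/mol in electronic energy between the reactant and the product, each at its lowest located minimum at B3LYP/6-31G(d)//B3LYP-D3(BJ)/def2-SVP in the gas phase. My third entry is a reaction energy of -32.0 kcal/mol in electronic energy between the reactant and the product, each at its lowest located minimum at M06-2X/6-311+G(d,p)//B3LYP-D3(BJ)/def2-SVP in the gas phase.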